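`O=[S@@:4]1[O:9][CH2:3][CH:1]=[CH:8][C@H:7]1C1CC1`

Start with the ring as drawn: S4, O9, C3, C1, C8 and C7 make a six-membered ring. S4 carries a further oxygen by a double bond and is bonded to O9 and C7. C7 bears a cyclopropyl group and one hydrogen, C3 is a methylene end bonded to O9, and a double bond joins C1 and C8. The step as drawn is `O=[S@@:4]1[O:9][CH2:3][CH:1]=[CH:8][C@H:7]1C1CC1>>O=[S:4]=[O:9].C1CC1/[CH:7]=[CH:8]\[CH:1]=[CH2:3]`. As drawn, from left to right, this step is a retro-hetero-Diels-Alder loss of sulfur dioxide from a sultine to a diene.

Two bonds break, C7-S4 and C3-O9. In the drawn products, C7-C8 rises to a double bond, C1-C3 rises to a double bond, O9-S4 rises to a double bond and C8-C1 drops to a single bond.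

How high is the barrier of this step? Can one number answer that, when a single saddle point can be quoted in several kinds of energy, at several levels and in several media? And where does the path end relative to the reactant?

Before any number means anything, its terms need naming: barriers are counted from the reactant at its lowest located minimum; unless something else is named they are given in electronic energy, in the gas phase, at ωB97M-V/def2-TZVP//B3LYP-D3(BJ)/def2-SVP. On that footing the calculation gives the step a 30.0 kcal/mol barrier in electronic energy above the reactant at its lowest located minimum at ωB97M-V/def2-TZVP//B3LYP-D3(BJ)/def2-SVP in the gas phase.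

What has to be added once vibrations count? The saddle point then carries a 28.2 kcal/mol barrier in electronic energy with zero-point energy above the reactant at its lowest located minimum at ωB97M-V/def2-TZVP//B3LYP-D3(BJ)/def2-SVP in the gas phase. The enthalpy of activation is the heat content of the saddle point minus that of the reactant, at constant pressure and the given temperature. Next in line stands a 28.4 kcal/mol barrier in enthalpy above the reactant at its lowest located minimum at ωB97M-V/def2-TZVP//B3LYP-D3(BJ)/def2-SVP in the gas phase.

What is the free energy of the climb? The step carries a 27.8 kcal/mol barrier in free energy (harmonic, 1 atm) above the reactant at its lowest located minimum at ωB97M-V/def2-TZVP//B3LYP-D3(BJ)/def2-SVP in the gas phase. With the other standard state comes a 27.8 kcal/mol barrier in free energy (harmonic, 1 M) above the reactant at its lowest located minimum at ωB97M-V/def2-TZVP//B3LYP-D3(BJ)/def2-SVP in the gas phase. A separate treatment of the low modes brings a 27.9 kcal/mol barrier in free energy (low modes after Grimme, 1 atm) above the reactant at its lowest located minimum at ωB97M-V/def2-TZVP//B3LYP-D3(BJ)/def2-SVP in the gas phase, and its partner at the other standard state is a 27.9 kcal/mol barrier in free energy (low modes after Grimme, 1 M) above the reactant at its lowest located minimum at ωB97M-V/def2-TZVP//B3LYP-D3(BJ)/def2-SVP in the gas phase.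

And at the level of the geometries themselves? Going from electronic energy to enthalpy at B3LYP-D3(BJ)/def2-SVP in the gas phase lowers the barrier, counted from the reactant at its lowest located minimum, by 1.6 kcal/mol, and going from electronic energy to free energy (harmonic, 1 atm) at B3LYP-D3(BJ)/def2-SVP in the gas phase lowers the barrier, counted from the reactant at its lowest located minimum, by 2.2 kcal/mol.

Does the electronic barrier depend on the level chosen? On the geometries optimised at B3LYP-D3(BJ)/def2-SVP, the saddle point's and those of the minima on both sides, the barrier in electronic energy above the reactant at its lowest located minimum in the gas phase comes to 24.3 kcal/mol at B3LYP-D3(BJ)/def2-SVP, 30.1 kcal/mol at ωB97X-D/6-311+G(d,p), 32.8 kcal/mol at ωB97X-D/def2-SVP and 30.0 kcal/mol at ωB97M-V/def2-TZVP. How large is each shift against the geometry's own level? In electronic energy in the gas phase, the change from B3LYP-D3(BJ)/def2-SVP to ωB97X-D/6-311+G(d,p)//B3LYP-D3(BJ)/def2-SVP raises the barrier, counted from the reactant at its lowest located minimum, by 5.8 kcal/mol. In electronic energy in the gas phase, the change from B3LYP-D3(BJ)/def2-SVP to ωB97X-D/def2-SVP//B3LYP-D3(BJ)/def2-SVP raises the barrier, counted from the reactant at its lowest located minimum, by 8.5 kcal/mol.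

What does a surrounding medium do to the saddle point's height? Going from the gas phase to a conductor-like polarizable continuum model of acetonitrile at B3LYP-D3(BJ)/def2-SVP, in electronic energy, moves the barrier, counted from the reactant at its lowest located minimum, by 0.6 kcal/mol, which counts as about the same, and going from the gas phase to the SMD (solvation model based on density) continuum model of acetonitrile at B3LYP-D3(BJ)/def2-SVP, in electronic energy, moves the barrier, counted from the reactant at its lowest located minimum, by 0.5 kcal/mol, which counts as about the same. The second medium goes through both models as well: going from the gas phase to a conductor-like polarizable continuum model of toluene at B3LYP-D3(BJ)/def2-SVP, in electronic energy, moves the barrier, counted from the reactant at its lowest located minimum, by 0.3 kcal/mol, which counts as about the same, and going from the gas phase to the SMD (solvation model based on density) continuum model of toluene at B3LYP-D3(BJ)/def2-SVP, in electronic energy, moves the barrier, counted from the reactant at its lowest located minimum, by 0.2 kcal/mol, which counts as about the same.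

Where does the step lead? The step has a reaction energy in electronic energy between the minima at the two ends of the path at ωB97M-V/def2-TZVP//B3LYP-D3(BJ)/def2-SVP in the gas phase that comes to 5.9 kcal/mol. The path shows a reaction energy in electronic energy between the minima at the two ends of the path at B3LYP-D3(BJ)/def2-SVP in the gas phase that comes to 7.6 kcal/mol. The path computed for this step runs through the endo saddle point.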